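Notes to self on a pair that differs in one group. Start from the drawings: `C=[C:7]([CH:4]=O)[C:3](=O)[OH:9]>>C=[C:7]=[C:3]=O.O=[CH:4][OH:9]` for the hydrogen member and `C=[C:7]([C:3](=O)[OH:9])[C:4](N)=O>>C=[C:7]=[C:3]=O.N[C:4](=O)[OH:9]` for the amino member. In each reactant C7 carries a methylene end and two carbonyl carbons. C3 belongs to the carboxyl group and bears the hydroxyl oxygen O9. C4 is the other carbonyl carbon, and the varied group sits directly on it: a hydrogen in `C=[C:7]([CH:4]=O)[C:3](=O)[OH:9]`, an amino group in `C=[C:7]([C:4](N)=O)[C:3](=O)[OH:9]`. The change therefore sits on a reacting atom. As drawn, C4-O9 forms, the bond from C7 to C4 breaks and C3-O9 breaks. The reacting atoms C3, O9, C4 and C7 make a ring of four atoms at the transition state. The products are `C=C=C=O` plus `O=CO` or `NC(=O)O`.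

What would one expect from the structures alone? The forecaster reasoned that the cost depends on how readily C4 accepts the incoming O9. It thought that the aldehyde carbon should take up the oxygen easily. The forecaster argued that the nitrogen lone pair would be shared with the carbonyl group and would make C4 a poorer target for O9. It reasoned that help from nitrogen as C4 leaves C7 would come too far along the path to offset this. The forecaster concluded that the hydrogen member should have the easier climb, with a noticeable gap.

Convention for the energies: unless something else is named, an energy here is an electronic energy at ωB97M-V/def2-TZVP on geometries from B3LYP-D3(BJ)/def2-SVP in the gas phase, and a barrier is counted from the minimum at the reactant end of the path. On the two barriers: the blind forecast that the hydrogen member would have the lower barrier holds: the barrier in electronic energy above the minimum at the reactant end of the path at ωB97M-V/def2-TZVP//B3LYP-D3(BJ)/def2-SVP in the gas phase for the amino member, 85.9 kcal/mol, is higher than that for the hydrogen member, 75.0 kcal/mol. The calculation gives the difference directly: the barrier in electronic energy above the minimum at the reactant end of the path at ωB97M-V/def2-TZVP//B3LYP-D3(BJ)/def2-SVP in the gas phase of the amino member lies 10.9 kcal/mol above that of the hydrogen member. On the size of the gap: the blind forecast of 5.0 kcal/mol for the gap by which the hydrogen member would lie below the other, both barriers taken in electronic energy above the minimum at the reactant end of the path at ωB97M-V/def2-TZVP//B3LYP-D3(BJ)/def2-SVP in the gas phase, came out 5.9 kcal/mol too small.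

Now the transition states, bond by bond. For the bookkeeping, the bond orders are of Wiberg's kind, in the IAO basis, at B3LYP-D3(BJ)/def2-SVP. The group stands on C4. The bond to ask about at once is C4-O9: the share of its change in bond order that C4-O9 has made at the transition state of the hydrogen member, 59%, and that at the transition state of the amino member, 61%, are about the same. Next the other bond at C4: the share of its change in bond order that C7-C4 has made at the transition state of the hydrogen member, 36%, and the share of its change in bond order that C4-C7 has made at the transition state of the amino member, 32%, are about the same. Then the bond that releases O9: the share of its change in bond order that C3-O9 has made at the transition state of the hydrogen member, 79%, and that at the transition state of the amino member, 83%, are about the same. Within the hydrogen member, C3-O9 is further along than C4-O9 at the transition state of the hydrogen member, and at the transition state of the hydrogen member, C4-O9 is further along than C7-C4. Within the amino member, C3-O9 is further along than C4-O9 at the transition state of the amino member, and at the transition state of the amino member, C4-O9 is further along than C4-C7. On the evenness of the bond changes, the synchronicity at the transition state of the hydrogen member, 0.81, and that at the transition state of the amino member, 0.77, are about the same. On the average, the mean share of their change in bond order that the three forming and breaking bonds have made at the transition state of the hydrogen member, 58%, and that at the transition state of the amino member, 59%, are about the same, and the transition state is central in both members. Where the step ends: the reaction energy in electronic energy between the minima at the two ends of the path at ωB97M-V/def2-TZVP//B3LYP-D3(BJ)/def2-SVP in the gas phase for the hydrogen member, 45.0 kcal/mol, and that for the amino member, 45.7 kcal/mol, are about the same. For a check at the level of the geometries, the calculation gives a barrier for the hydrogen member of 75.9 kcal/mol in electronic energy above the minimum at the reactant end of the path at B3LYP-D3(BJ)/def2-SVP in the gas phase. The counterpart is a barrier for the amino member of 88.4 kcal/mol in electronic energy above the minimum at the reactant end of the path at B3LYP-D3(BJ)/def2-SVP in the gas phase.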